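Look at `CO/[CH:1]=[CH:4]/COC/[CH:2]=[C:3](\F)[CH:6]=[CH2:5]>>CO[C@@H:1]1[CH2:5][CH:6]=[C:3](F)[C@@H:2]2COC[C@H:4]21` and start with what has to be made: the two new bonds are C5-C1 and C2-C4. Then come the changes of order in the bonds already drawn. C1-C4 drops to a single bond, C5-C6 drops to a single bond, and C3-C2 drops to a single bond, while C6-C3 rises to a double bond. Check each of these on the two drawings with your pencil.

The step drawn here, read from left to right, is an intramolecular Diels-Alder reaction.

Now read the atoms one by one, as you would at the board. C1 carries the methoxy group, and its double bond runs to C4. C3 carries the fluorine and stands between C2 and C6. C5 is a methylene end, doubly bonded to C6. C2 and C4 each carry a methylene group, and those two groups are joined through one oxygen atom. The oxygen and its two methylene groups carry no change in the drawing. The methoxy group and the fluorine stay on the atoms that carry them.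

Turn to the drawn product. It holds a five-membered ring with that oxygen in it, fused to a six-membered ring of carbon atoms. You will find the methoxy group and the fluorine both on the six-membered ring.

Walk the path with me, from the reactant end to the product end. The setting, unless another is named: electronic energy, B3LYP-D3(BJ)/def2-SVP, the gas phase, with a barrier measured from the minimum at the reactant end of the path. Bond orders are Wiberg bond orders in the IAO basis. Write C5-C1 and C2-C4 at the top of your page. We will read every stop on the path by those two bonds.

Put your finger on C5 and C1, then on C2 and C4. The point at 3% of the stretch of the path in which the bonds change has an electronic energy at B3LYP-D3(BJ)/def2-SVP in the gas phase of 16.3 kcal/mol above the minimum at the reactant end of the path, with 2.74 Å for C5-C1 (bond order 0.05), 2.55 Å for C2-C4 (0.06).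

How high is the climb? The calculation gives a barrier that comes to 28.5 kcal/mol above the minimum at the reactant end of the path, in electronic energy at B3LYP-D3(BJ)/def2-SVP in the gas phase. Right beside it stands a barrier that comes to 33.8 kcal/mol above the minimum at the reactant end of the path, in electronic energy at ωB97M-V/def2-TZVP//B3LYP-D3(BJ)/def2-SVP in the gas phase.

Where does the transition state lie? The transition state lies at 45% of the stretch of the path in which the bonds change.

And how far have the forming bonds come there? The two forming bonds have made 38% of their change in bond order at the transition state, on average: by that measure (under 40% early, over 60% late) it is early; where it lies on the way, in per cent of the stretch, is another measure. The path has a single stage.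

Now look again at C5 and C1, and at C2 and C4. The point at 49% of the stretch of the path in which the bonds change has an electronic energy at B3LYP-D3(BJ)/def2-SVP in the gas phase of 28.3 kcal/mol above the minimum at the reactant end of the path, with 2.25 Å for C5-C1 (bond order 0.41), 2.10 Å for C2-C4 (0.45).

At 49% of that stretch the path is not yet at its end: the energy there lies 56.6 kcal/mol above the minimum at the product end of the path. For the whole step the calculation finds a -28.3 kcal/mol reaction energy between the minima at the two ends of the path, in electronic energy at B3LYP-D3(BJ)/def2-SVP in the gas phase.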